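The bonds that have to be made and broken are named by the atom labels of `C[CH:6](C)[C@H:7](N)[CH:1]=O>>C[C:6](C)=[CH:7]N.O=[CH2:1]`. The steps of one class all share one pattern of changing bonds between the same elements; in this step a carbon-hydrogen bond forms, a carbon-carbon bond breaks, a carbon-hydrogen bond breaks and a carbon-carbon single bond becomes a double bond; the members are steps that start from one molecule, taken from two public data sets and computed anew. The class takes in which changing bonds share an atom and leaves out all else in a structure; in size the members go up to 10 non-hydrogen atoms.

The reactant is one open-chain molecule with no formal charge, an amino aldehyde in which the amino group stands on the carbon next to the aldehyde group. C1 is the aldehyde carbon; it bears its oxygen and one hydrogen, and it is bonded to C7. C7 is the stereocentre of the reactant and bears the amino group and one hydrogen, besides its bonds to C1 and C6. C6 bears two methyl groups and H6. C1 and C6 are both attached to C7 and have no bond to each other, and H6 passes from C6 to C1: C6-H6 breaks and C1-H6 forms. C7-C1 breaks, and C7-C6 rises to a double bond. At the saddle point, C1, H6, C6 and C7 form a ring of four atoms. One molecule gives two. The first is an enamine, whose new double bond joins C7, now bearing the amino group and one hydrogen and no longer a stereocentre, to C6, now bearing only its two methyl groups. The second is formaldehyde, in which C1 has gained H6.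

Gas phase, electronic energies, barriers from the minimum at the reactant end of the path; the geometries come from B3LYP-D3(BJ)/def2-SVP. This step's barrier is 64.7 kcal/mol at B3LYP/def2-SVP and 64.5 kcal/mol at B3LYP-D3(BJ)/def2-SVP: it moves by -0.2 kcal/mol. For that change the class's median is -0.2 kcal/mol over 309 steps computed alike; eight of ten lie between -0.6 kcal/mol and +0.3 kcal/mol; this step lies inside that span. A small median move, -0.2 kcal/mol: the allowance is what to mind; for a next step of this class computed alike, add the class's median to its barrier at B3LYP/def2-SVP and allow 0.5 kcal/mol either way for the barrier at B3LYP-D3(BJ)/def2-SVP: the sum lay that near in eight of ten or more of the steps counted. For this step the sum of 64.7 kcal/mol and the median is 64.5 kcal/mol; the barrier at B3LYP-D3(BJ)/def2-SVP is 64.5 kcal/mol, 0.0 kcal/mol away, within the allowance; without the median the distance is 0.2 kcal/mol. This step is one of the 309 steps counted.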